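`c1cc([C:7]2(c3ccncc3)[N:8]=[N:2][CH2:5][S:9]2)ccn1`

Which bonds change in this step, and what can I carry from its barrier to a further step of the same kind?

Start at C7, which carries two pyridine rings, each joined through the ring carbon opposite its nitrogen, and is bonded as well to N8 and S9, with no hydrogen on it: `c1cc([C:7]2(c3ccncc3)[N:8]=[N:2][CH2:5][S:9]2)ccn1>>c1cc([C-:7](c2ccncc2)[S+:9]=[CH2:5])ccn1.[N:8]#[N:2]`.

The step drawn here, read from left to right, is a loss of dinitrogen from a 2,5-dihydro-1,3,4-thiadiazole to a reactive thiocarbonyl ylide, which goes on to a thiirane in the Barton-Kellogg olefination.

The reactant is a five-membered ring of two carbons, two nitrogens and one sulfur, and it carries no formal charge. The other ring carbon, C5, is a methylene carbon with two hydrogens, bonded to N2 and S9. N2 and N8 share the double bond of the ring, and S9 links the two carbons.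

Reading from left to right, two bonds break, C5-N2 and N8-C7, one at each end of the nitrogen pair. Those breaks free N2 and N8 as a separate molecule of dinitrogen, in which N2-N8 rises to a triple bond. In the other product, C5-S9 rises to a double bond, with C5 as a methylene end. S9 bears a formal positive charge there and C7 a formal negative charge, and the two atoms stand bonded to each other. C7 now has three neighbours, S9 and the two pyridine rings, and that product holds no ring other than those two.

The level is B3LYP-D3(BJ)/def2-SVP throughout, and the kind of energy is electronic; every structure stays as optimised in the gas phase; a solvent model changes the energy alone; a barrier is counted from the reactant at its lowest located minimum. The barrier of this step is 20.3 kcal/mol in a conductor-like polarizable continuum model of acetonitrile, 21.3 kcal/mol in the SMD (solvation model based on density) continuum model of acetonitrile, and the shift is +1.0 kcal/mol. With 33 steps of this class counted, the shifts centre on a median of +0.9 kcal/mol, with eight of ten inside +0.4 kcal/mol to +1.2 kcal/mol; this step, itself counted, lies within that span. Turning to a further step of this class, to get the barrier in the SMD model of acetonitrile, add 0.9 kcal/mol to the one in the conductor-like model of acetonitrile, the margin being 0.5 kcal/mol, the farthest that the span runs from its median; such a margin leaves each model's own error aside; the margin of this class is larger than half of its median shift (0.5 kcal/mol against 0.9 kcal/mol): in eight of ten counted steps the barrier shifts the same way, by +0.4 kcal/mol at one end and +1.2 kcal/mol at the other. Taking this step as the case, 20.3 kcal/mol plus 0.9 kcal/mol is 21.2 kcal/mol, and the calculation in the SMD model of acetonitrile has 21.3 kcal/mol, a distance of 0.1 kcal/mol, inside the margin; without the 0.9 kcal/mol of the rule the gap is 1.0 kcal/mol.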